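Which bonds have to be made, and which broken, in `C/[CH:2]=[N+:8](/C)[O-:7].C[C:6]#[C:1]Br>>C[C@H:2]1[N:8](C)[O:7][C:1](Br)=[C:6]1C`?

As drawn, from left to right, this step is a 1,3-dipolar cycloaddition of a nitrone to an alkyne.

Two bonds form, C2-C6 and O7-C1, and none of the drawn bonds breaks. C2-N8, a double bond in the nitrone, drops to a single bond. C6-C1 is a triple bond in the alkyne and a double bond in the product. N8-O7 is drawn as a single bond on both sides.

What does the nitrone bring to these atoms? It is a chain of C2, N8 and O7. C2 carries a methyl group and one hydrogen. N8 carries a methyl group and a formal positive charge. O7 is bonded to N8 alone and carries a formal negative charge.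

What does the alkyne bring? Its two triple-bonded carbons have different ends: C6 carries a methyl group, and C1 carries a bromine atom.

Which end joins which? C6, with its methyl group, is bonded to C2 in the product. C1, with its bromine atom, is bonded to O7.

What do the reacting atoms form at the saddle point? There, C2, N8, O7, C1 and C6 form a ring of five atoms.

What is new in the product? It holds a five-membered ring, closed by C2-C6 and O7-C1. C2 now bears a hydrogen, a methyl group, N8 and C6, and it is a stereocentre, drawn with one configuration. N8 and O7 now carry no formal charge.

B3LYP-D3(BJ)/def2-SVP, gas phase, for energies, geometries and harmonic frequencies alike; in this class two molecules meet at the saddle point, and both barriers count from the separated molecules.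

The energy that vibrations keep at absolute zero, the zero-point energy, differs between starting point and saddle point: that difference is added.

In electronic energy 11.4 kcal/mol, with zero-point energy 12.7 kcal/mol: this reaction's correction comes to +1.3 kcal/mol.

Over 203 counted reactions of the class: a median of +1.1 kcal/mol, +0.8 kcal/mol to +1.4 kcal/mol for four in five.

Among these reactions a correction of +1.1 kcal/mol brought the electronic barrier to the one with zero-point energy, within a margin of 0.3 kcal/mol, in at least four cases in five.

This reaction's own sum, 12.5 kcal/mol, misses the computed 12.7 kcal/mol by 0.2 kcal/mol: inside the margin.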